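Start with what hangs on the reacting atoms in `COC(=O)C[C:9]#[N+:1][S-:3].C[C:6]#[C:2]C(F)F>>COC(=O)C[c:9]1[n:1][s:3][c:6](C)[c:2]1C(F)F`. C9 carries a methylene group, which bears the methyl ester. C9 is triple-bonded to N1, and N1 carries S3 at the end of the chain. On the other partner, C6 bears a methyl group, C2 bears a difluoromethyl group, and a triple bond joins the two. Two bonds form, C9-C2 and S3-C6. The product `COC(=O)Cc1nsc(C)c1C(F)F` holds a five-membered ring.

The step drawn here, read from left to right, is a 1,3-dipolar cycloaddition of a nitrile sulfide to an alkyne.

The forecaster reasoned that a soft, polarizable dipole should have a low intrinsic barrier toward the alkyne. The forecaster argued that approaching both ends of an internal alkyne should cost something. It expected the large driving force to pull the barrier down. It judged the dipole to be a high-energy species with little stabilization to lose. It reasoned that gaining two new sigma bonds for one pi bond from each partner should make closing the ring strongly downhill.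

Now for the climb itself: barriers are counted from the complex of the two partners; unless something else is named they are given in electronic energy, in the gas phase, at ωB97M-V/def2-TZVP//B3LYP-D3(BJ)/def2-SVP. The calculation gives a barrier of 16.6 kcal/mol in electronic energy above the complex of the two partners at ωB97M-V/def2-TZVP//B3LYP-D3(BJ)/def2-SVP in the gas phase. The blind forecast of 19.0 kcal/mol for the barrier in electronic energy above the complex of the two partners at ωB97M-V/def2-TZVP//B3LYP-D3(BJ)/def2-SVP in the gas phase lies 2.4 kcal/mol over the calculated value.

A synthetic chemist will want to know which kind of energy that number is. Zero-point energy comes in at the next stage, with a barrier of 16.6 kcal/mol in electronic energy with zero-point energy above the complex of the two partners at ωB97M-V/def2-TZVP//B3LYP-D3(BJ)/def2-SVP in the gas phase. The enthalpy of activation is the heat that must go in, at constant pressure, to take the complex up to the saddle point. For this step the climb comes out as a barrier of 15.7 kcal/mol in enthalpy above the complex of the two partners at ωB97M-V/def2-TZVP//B3LYP-D3(BJ)/def2-SVP in the gas phase. Free energy is next, and here the step stands at a barrier of 18.8 kcal/mol in free energy (harmonic, 1 atm) above the complex of the two partners at ωB97M-V/def2-TZVP//B3LYP-D3(BJ)/def2-SVP in the gas phase. Going from electronic energy to free energy (harmonic, 1 atm) at B3LYP-D3(BJ)/def2-SVP in the gas phase raises the barrier, counted from the complex of the two partners, by 2.2 kcal/mol. For the other standard state the calculation has a barrier of 18.8 kcal/mol in free energy (harmonic, 1 M) above the complex of the two partners at ωB97M-V/def2-TZVP//B3LYP-D3(BJ)/def2-SVP in the gas phase. With the low modes treated separately comes a barrier of 17.9 kcal/mol in free energy (low modes after Grimme, 1 atm) above the complex of the two partners at ωB97M-V/def2-TZVP//B3LYP-D3(BJ)/def2-SVP in the gas phase. Its counterpart for the other standard state is a barrier of 17.9 kcal/mol in free energy (low modes after Grimme, 1 M) above the complex of the two partners at ωB97M-V/def2-TZVP//B3LYP-D3(BJ)/def2-SVP in the gas phase.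

Now keep the structures and swap the method. Keeping the structures of the saddle point and of the minima on both sides as B3LYP-D3(BJ)/def2-SVP gave them, the barrier in electronic energy above the complex of the two partners in the gas phase is 14.5 kcal/mol at B3LYP-D3(BJ)/def2-SVP, 16.4 kcal/mol at B3LYP/6-31G(d), 14.4 kcal/mol at B3LYP-D3(BJ)/6-31G(d), 17.5 kcal/mol at ωB97X-D/def2-SVP and 16.6 kcal/mol at ωB97M-V/def2-TZVP. Taking the levels one by one, set against B3LYP-D3(BJ)/def2-SVP, B3LYP/6-31G(d)//B3LYP-D3(BJ)/def2-SVP raises the barrier, counted from the complex of the two partners, by 1.9 kcal/mol, both in electronic energy in the gas phase. Next, set against B3LYP-D3(BJ)/def2-SVP, B3LYP-D3(BJ)/6-31G(d)//B3LYP-D3(BJ)/def2-SVP moves the barrier, counted from the complex of the two partners, by 0.2 kcal/mol, which counts as about the same, both in electronic energy in the gas phase. Then, set against B3LYP-D3(BJ)/def2-SVP, ωB97X-D/def2-SVP//B3LYP-D3(BJ)/def2-SVP raises the barrier, counted from the complex of the two partners, by 3.0 kcal/mol, both in electronic energy in the gas phase.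

Last comes a continuum around the molecules. Going from the gas phase to a conductor-like polarizable continuum model of acetonitrile at B3LYP-D3(BJ)/def2-SVP, in electronic energy, raises the barrier, counted from the complex of the two partners, by 1.4 kcal/mol, and going from the gas phase to the SMD (solvation model based on density) continuum model of acetonitrile at B3LYP-D3(BJ)/def2-SVP, in electronic energy, raises the barrier, counted from the complex of the two partners, by 1.9 kcal/mol. Going from the gas phase to a conductor-like polarizable continuum model of toluene at B3LYP-D3(BJ)/def2-SVP, in electronic energy, moves the barrier, counted from the complex of the two partners, by 0.7 kcal/mol, which counts as about the same, and going from the gas phase to the SMD (solvation model based on density) continuum model of toluene at B3LYP-D3(BJ)/def2-SVP, in electronic energy, raises the barrier, counted from the complex of the two partners, by 1.1 kcal/mol.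

Where does the step lead? The path closes with a reaction energy in electronic energy between the minima at the two ends of the path at ωB97M-V/def2-TZVP//B3LYP-D3(BJ)/def2-SVP in the gas phase that comes to -82.6 kcal/mol. The geometry's own method has a reaction energy in electronic energy between the minima at the two ends of the path at B3LYP-D3(BJ)/def2-SVP in the gas phase that comes to -74.2 kcal/mol. The blind forecast of -72.0 kcal/mol for the reaction energy in electronic energy between the minima at the two ends of the path at ωB97M-V/def2-TZVP//B3LYP-D3(BJ)/def2-SVP in the gas phase lies 10.6 kcal/mol over the calculated value.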